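`C[B:6](C)[CH2:2]/[CH:1]=[CH:9]/C1CC1`

Start at B6. This boron atom carries two methyl groups, and its third bond runs to C2, a methylene carbon. C2 is joined to C1, and C1 is double-bonded to C9, so B6 is attached to an allyl unit. C9 carries a hydrogen and a cyclopropyl ring, and C1 carries a hydrogen and no other group. The reaction as drawn is `C[B:6](C)[CH2:2]/[CH:1]=[CH:9]/C1CC1>>C[B:6](C)[C@@H:9](C1CC1)[CH:1]=[CH2:2]`.

As drawn, from left to right, this step is a 1,3-borotropic shift of an allylboron compound.

Reading across the arrow, B6-C9 forms and B6-C2 breaks. C1-C9 drops to a single bond, and C2-C1 rises to a double bond. On the right, C9 bears B6, the ring and a hydrogen, and C2 is the methylene end of a terminal alkene.

From the structures the forecaster reasoned that the empty orbital on B6 would let it reach over to C9. The forecaster pictured a bridged arrangement with B6 partly bonded to both ends of the allyl unit. That arrangement should mean a single event in one stage, with the two bonds changing together. The forecaster reasoned that the empty orbital would make the shift easy. It thought that ending on a secondary carbon would raise the cost. It argued that moving the double bond to a terminal position would raise the cost too. The cyclopropyl group on C9 was thought to give part of that cost back by supporting partial positive character there. The forecaster judged the barrier by weighing these terms. It reasoned that the nearly symmetric bridge would keep the transition state central.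

Now to the path itself. What follows is electronic energy at B3LYP-D3(BJ)/def2-SVP in the gas phase wherever nothing else is named, with each barrier counted from the minimum at the reactant end of the path. The bond orders are of Wiberg's kind, in the IAO basis.

Take B6 and its two carbons, C9 and C2: at 26% of the stretch of the path in which the bonds change the electronic energy at B3LYP-D3(BJ)/def2-SVP in the gas phase is 7.3 kcal/mol above the minimum at the reactant end of the path, with B6-C9 at 2.42 Å (bond order 0.19), B6-C2 at 1.61 Å (0.90).

Where does the transition state lie? The transition state lies at 64% of the stretch of the path in which the bonds change. The blind forecast that the transition state would be central holds: the two forming and breaking bonds have made 59% of their change in bond order at the transition state, on average: by that measure (under 40% early, over 60% late) it is central; where it lies on the way, in per cent of the stretch, is another measure.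

How high is the pass? The calculation gives a 13.4 kcal/mol barrier in electronic energy above the minimum at the reactant end of the path at ωB97M-V/def2-TZVP//B3LYP-D3(BJ)/def2-SVP in the gas phase. The level of the geometry gives a 16.2 kcal/mol barrier in electronic energy above the minimum at the reactant end of the path at B3LYP-D3(BJ)/def2-SVP in the gas phase. The blind forecast of 14.0 kcal/mol for the barrier in electronic energy above the minimum at the reactant end of the path at B3LYP-D3(BJ)/def2-SVP in the gas phase was 2.2 kcal/mol too low.

What of the two bonds at boron? B6-C9 is half changed at 55% of the stretch of the path in which the bonds change. B6-C2 is half changed at 64% of that stretch. Turning to the sequence of B6-C9 and B6-C2, the blind forecast that the two bonds would change together along the path has the numbers leaning against it: they put B6-C9 ahead, though not by enough on every measure for a firm call.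

How many stages does the path have? The forecast that the path would run in one stage holds: the path has a single stage.

Beyond the transition state, look again at B6, C9 and C2: at 98% of the stretch of the path in which the bonds change the electronic energy at B3LYP-D3(BJ)/def2-SVP in the gas phase is 8.3 kcal/mol above the minimum at the reactant end of the path, with B6-C9 at 1.60 Å (bond order 0.91), B6-C2 at 2.63 Å (0.13).

The point at 98% of that stretch is not the path's end: its energy stands 3.8 kcal/mol above the minimum at the product end of the path. The step has a reaction energy of 4.5 kcal/mol in electronic energy between the minima at the two ends of the path at B3LYP-D3(BJ)/def2-SVP in the gas phase.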